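What barrier does this step have, and how long are the changing bonds at its transition state: `c1(N([C:1](=[O:4])[O:9][C:5]([CH3:2])(C)C)[C@H](Cn2ccc(-c3cc(c(C#N)cc3)Cl)n2)C)nccc(C)n1>>C(n1ccc(-c2cc(c(cc2)C#N)Cl)n1)[C@H](C)N([C:1](=[O:9])[OH:4])c1nccc(n1)C.C[C:5](C)=[CH2:2]`?

The forecaster's first thought on seeing these structures was that the tertiary centre C5 would make this elimination much easier than it would be for primary or secondary alkyl esters. The drawing shows a loss of isobutene from a tert-butyl carbamate.

Look at the drawing with me for a moment. O9 joins C1 to C5, and C5 bears three methyl carbons, one of which is C2. H2 sits on C2. In the reactant, C1 has a double bond to O4 and a single bond to O9. Between reactant and products O4-H2 forms, while O9-C5 and C2-H2 break. C1-O4 drops to a single bond, C1-O9 turns into a double bond and C5-C2 rises to a double bond.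

Now let us go through the forecaster's reasoning slowly. The forecaster pictured a strongly asynchronous and polar transition state. It reasoned that O9-C5 would stretch well ahead of the proton transfer. It expected C5 to turn carbocation-like and to be stabilised by its three carbon substituents. The forecaster thought that the pyrimidine ring on nitrogen would make the carbamate a better leaving group and leave O4 somewhat less basic. It judged that those effects would roughly offset each other. The remote pyrazole and chlorobenzonitrile portions should matter little. The forecaster reasoned that the charge separation would get no stabilisation in the gas phase. The forecaster inferred a number for the barrier from these points.

For the geometry, the forecaster pictured H2 between a carbon and a strong oxygen base. It reasoned that the methyl hydrogens of the cation-like fragment would be very acidic. It expected the proton to sit about equally between C2 and O4 for that reason.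

Now for the calculation. Counting starts at the minimum on the reactant side, in gas-phase electronic energy. The origin of energies and geometries is a neural network potential named OrbMol v2. The potential aims to copy ωB97M-V/def2-TZVPD. A small network trained on related steps at the potential's target DFT level corrected the electronic energies.

Take the two sides of the step. Between them the calculation places an 11.6 kcal/mol reaction energy from the first minimum to the last, the products lying together as one complex. Your main question comes next, and here this step has an activation barrier of 41.1 kcal/mol. The blind guess of 39.0 kcal/mol for the barrier proved 2.1 kcal/mol too low. A single starting conformer stands behind the barrier.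

On to the geometry. The calculation shows an O9-C5 separation of 1.47 Å in the path's first minimum and O9-C5 measuring 2.19 Å in the transition state. Bond orders are of Wiberg's kind, from GFN2-xTB. In that scheme the saddle point shows an O9-C5 bond order of 0.19 at the saddle, a C1-O9 bond order of 1.49 and a C1-O4 bond order of 1.37. The carbons of the alkene have a C5-C2 bond order of 1.37.

Concerning the oxygen side of H2, the saddle point shows an O4-H2 bond order of 0.28 and O4-H2 measuring 1.39 Å in the transition structure. The forecast of 1.33 Å for O4-H2 turned out 0.06 Å too short. The optimised product has O4-H2 at 0.98 Å at the end of the path.

On the carbon side, the reactant has C2-H2 of length 1.09 Å in the path's first minimum. At the transition state the same bond shows a C2-H2 bond order of 0.53 at the saddle point and C2-H2 measuring 1.26 Å at the saddle. The guess of 1.30 Å for C2-H2 proved 0.04 Å too long. Zero-point energy is not part of the electronic energies, and a hydrogen moves in this step.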